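`O=[C:4]1[CH:1]=[C:6](c2ccccc2)[C@H:7]1c1ccncc1`

Which way does the barrier to opening the four-membered ring move when the group on C7 is changed from 1,3-dioxolan-2-yl to 4-pyridyl?

Both reactants are four-membered ring ketones, `O=[C:4]1[CH:1]=[C:6](c2ccccc2)[C@H:7]1c1ccncc1` and `O=[C:4]1[CH:1]=[C:6](c2ccccc2)[C@@H:7]1C1OCCO1`. Each carries a phenyl group on C6, and the two differ only in the group on C7. The 4-pyridyl member opens as `O=[C:4]1[CH:1]=[C:6](c2ccccc2)[C@H:7]1c1ccncc1>>O=[C:4]=[CH:1]/[C:6](c1ccccc1)=[CH:7]\c1ccncc1`, and the 1,3-dioxolan-2-yl member opens in the same way, as `O=[C:4]1[CH:1]=[C:6](c2ccccc2)[C@@H:7]1C1OCCO1>>O=[C:4]=[CH:1]/[C:6](c1ccccc1)=[CH:7]\C1OCCO1`. Reading the drawn structures, C4-C7 breaks, C4-C1 rises to a double bond, C6-C7 rises to a double bond and C1-C6 drops to a single bond. The step ends in an open chain with a ketene unit at C4 and C1. The changed group stands directly on a reacting atom: C7 is one end of the bond that breaks and one end of a bond that rises to a double bond.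

Three things are open. How high is the barrier for each member? What does each saddle point look like at the bond and the atoms around the change? Where does each step end?

Take the energies. Barriers are counted from the minimum at the reactant end of the path; unless something else is named they are given in electronic energy, in the gas phase, at ωB97M-V/def2-TZVP//B3LYP-D3(BJ)/def2-SVP. For this ring opening, from the 1,3-dioxolan-2-yl member to the 4-pyridyl member the barrier in electronic energy above the minimum at the reactant end of the path at ωB97M-V/def2-TZVP//B3LYP-D3(BJ)/def2-SVP in the gas phase goes down by 3.4 kcal/mol, from 30.9 kcal/mol to 27.5 kcal/mol.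

Now the two saddle points. Charges are IAO charges and bond orders are Wiberg bond orders in the IAO basis, at B3LYP-D3(BJ)/def2-SVP. The breaking bond has the changed group at one end, and its length is the next thing to ask about. C4-C7 at the transition state of the 4-pyridyl member, 2.16 Å, is shorter than that bond at the transition state of the 1,3-dioxolan-2-yl member, 2.21 Å. What charge sits on its two ends? At C7, the atom with the changed group, the charge on C7 at the transition state of the 1,3-dioxolan-2-yl member, -0.28 e, is more negative than that at the transition state of the 4-pyridyl member, -0.24 e. At C4, the other end, the charge on C4 at the transition state of the 1,3-dioxolan-2-yl member, 0.43 e, and that at the transition state of the 4-pyridyl member, 0.42 e, are about the same. And the position of the saddle point along the path? The transition state is late in both members.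

Last comes the product end of the path. The reaction energy in electronic energy between the minima at the two ends of the path at ωB97M-V/def2-TZVP//B3LYP-D3(BJ)/def2-SVP in the gas phase for the 4-pyridyl member, 2.3 kcal/mol, is lower than that for the 1,3-dioxolan-2-yl member, 4.6 kcal/mol.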